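How far along its path does the saddle point of this step lie, and does the step stand where its class stands?

Let us begin at the reactant end of the path, where no bond has started to change, with the whole reaction in front of us: `C[N-:1][N+:2]#[C:3]c1ccc(F)cc1.C1[CH:8]=[CH:7]1>>C[N:1]1[N:2]=[C:3](c2ccc(F)cc2)[C@H:8]2C[C@@H:7]12`. The step drawn here, read from left to right, is a 1,3-dipolar cycloaddition of a nitrile imine to an alkene.

Take the left side one molecule at a time. The nitrile imine is `C[N-:1][N+:2]#[C:3]c1ccc(F)cc1`. Read it along its chain of three reacting atoms. N1 carries a methyl group and a formal negative charge. N2 stands in the middle with a formal positive charge and bears no group of its own. C3 is tied to N2 by a triple bond as drawn, and on its other side it carries a phenyl ring with a fluorine at the position opposite C3.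

The alkene is cyclopropene, `C1[CH:8]=[CH:7]1`. Its double bond joins C7 and C8, each of which carries one hydrogen. A methylene carbon links these two atoms and closes a three-membered ring as drawn. That methylene carbon is the only neighbour of the double bond, and the alkene carries no other group.

Now the changes that the two sides of the reaction demand. Two bonds form. C3-C8 is a new bond from the carbon with the fluorophenyl group to one alkene carbon. N1-C7 is a new bond from the nitrogen with the methyl group to the other alkene carbon. C3-N2 drops to a double bond, and C8-C7 drops to a single bond.

The right side reads `C[N:1]1[N:2]=[C:3](c2ccc(F)cc2)[C@H:8]2C[C@@H:7]12`. In this product N1 still carries its methyl group and is bonded to both N2 and C7. C3 still carries the fluorophenyl group and is bonded to C8. C7 and C8 each keep their hydrogen. The three-membered ring of the cyclopropene stays in the product. Another ring runs through N1, N2, C3, C8 and C7. It shares two carbon atoms with the three-membered ring.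

Between the two ends lies the saddle point, where the reacting atoms form a ring of five atoms.

How far a bond has come means the share that it has made of its change in Wiberg bond order between the path's two ends; energies are electronic, at B3LYP-D3(BJ)/def2-SVP, in the gas phase, counted from the complex of the two partners. The barrier comes to 3.1 kcal/mol, the reaction energy to -89.0 kcal/mol. At the saddle point C3-C8 measures 2.47 Å (bond order 0.18) and N1-C7 measures 2.49 Å (bond order 0.16). On the mean the two forming bonds have come 15% of their way at the saddle point; the 273 steps of its class computed alike show a median of 23%, eight of ten between 19% and 26%: this step lies under the lower end of that span. Halved at the median of their reaction energies, -56.0 kcal/mol, these steps show a median of 22% at the saddle points of the more downhill half and of 25% in the other half: in this class the bonds have come less far at the saddle points of the more downhill steps; this step is of the more downhill half. Beside two other classes computed alike, from the most downhill on, each with its median reaction energy and the median of how far the bonds have come at its saddle points: this step's class, 273 steps: -56.0 kcal/mol, 23%; a 1,3-dipolar cycloaddition of an azimine to an alkene, 45 steps: -26.9 kcal/mol, 39%; a Cope rearrangement, 509 steps: -2.0 kcal/mol, 49%. On a next step of this step's class allow for 4 points to either side of the class's median: eight of ten or more of its steps lie within that; less far the more downhill that next step is.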